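`CC(C)(C)O/[CH:4]=[CH:5]\[O:7][CH2:8][C:2]#[CH:9]`

A: A tert-butoxy group sits on C4, one end of the carbon-carbon double bond. The other end, C5, carries O7. From O7 a methylene carbon, C8, leads on to the alkyne carbons C2 and C9, and C9 is the terminal one. The step as drawn: `CC(C)(C)O/[CH:4]=[CH:5]\[O:7][CH2:8][C:2]#[CH:9]>>CC(C)(C)O[C@@H:4]([CH:9]=[C:2]=[CH2:8])[CH:5]=[O:7]`.

B: Which bonds have to change to get from the left side to the right?

A: C4-C9 forms and O7-C8 breaks. C5-O7 rises to a double bond, and C4-C5 drops to a single bond. C8-C2 gains double-bond character, while C2-C9 is a triple bond on the left and a double bond on the right. At the transition state the reacting atoms C4, C5, O7, C8, C2 and C9 form a ring of six atoms.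

A: The step drawn here, read from left to right, is a propargyl Claisen-type [3,3]-sigmatropic rearrangement to an allene.

B: So how high is the saddle point? And when someone quotes the barrier, which energy do they mean, and counted from where?

A: Energies are given in electronic energy at ωB97M-V/def2-TZVP//B3LYP-D3(BJ)/def2-SVP in the gas phase, unless something else is named, and a barrier is counted from the reactant at its lowest located minimum. On that convention, the step has a barrier in electronic energy above the reactant at its lowest located minimum at ωB97M-V/def2-TZVP//B3LYP-D3(BJ)/def2-SVP in the gas phase that comes to 34.9 kcal/mol.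

B: What other starting point does this step offer?

A: The minimum at the reactant end of the path is one. That saddle point carries a barrier in electronic energy above the minimum at the reactant end of the path at ωB97M-V/def2-TZVP//B3LYP-D3(BJ)/def2-SVP in the gas phase that comes to 33.3 kcal/mol.

B: Now keep the geometries and change the level. What does each one give?

A: The barrier in electronic energy above the reactant at its lowest located minimum in the gas phase, always with the saddle point and the minima on both sides as optimised at B3LYP-D3(BJ)/def2-SVP, comes to 26.5 kcal/mol at B3LYP-D3(BJ)/def2-SVP, 24.3 kcal/mol at B3LYP-D3(BJ)/6-31G(d), 35.9 kcal/mol at M06-2X/def2-TZVP, 30.0 kcal/mol at PBE0-D3(BJ)/def2-SVP and 34.9 kcal/mol at ωB97M-V/def2-TZVP.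

B: And what is the shift of each against the level of the geometry itself?

A: Take them one at a time. In the first case, going from B3LYP-D3(BJ)/def2-SVP to B3LYP-D3(BJ)/6-31G(d)//B3LYP-D3(BJ)/def2-SVP, in electronic energy in the gas phase, lowers the barrier, counted from the reactant at its lowest located minimum, by 2.2 kcal/mol. In the second, going from B3LYP-D3(BJ)/def2-SVP to PBE0-D3(BJ)/def2-SVP//B3LYP-D3(BJ)/def2-SVP, in electronic energy in the gas phase, raises the barrier, counted from the reactant at its lowest located minimum, by 3.5 kcal/mol. In the third, going from B3LYP-D3(BJ)/def2-SVP to M06-2X/def2-TZVP//B3LYP-D3(BJ)/def2-SVP, in electronic energy in the gas phase, raises the barrier, counted from the reactant at its lowest located minimum, by 9.4 kcal/mol.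

B: Where does the step lead?

A: To `[CH2:8]=[C:2]=[CH:9][C@@H:4]([CH:5]=[O:7])OC(C)(C)C`, where C4 holds the tert-butoxy group, the aldehyde carbon C5 and the allene chain through C9, C2 and C8. The step has a reaction energy in electronic energy between the minima at the two ends of the path at B3LYP-D3(BJ)/def2-SVP in the gas phase that comes to -20.3 kcal/mol. The step shows a reaction energy in electronic energy between the minima at the two ends of the path at ωB97M-V/def2-TZVP//B3LYP-D3(BJ)/def2-SVP in the gas phase that comes to -19.7 kcal/mol.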